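`CC(C)/[CH:3]=[S+:6]/[O-:4].CC(=O)[C:2](C)=[CH2:5]>>CC(=O)[C@:2]1(C)[C@@H:3](C(C)C)[S:6][O:4][CH2:5]1`

`CC(C)/[CH:3]=[S+:6]/[O-:4].C[C:2](C=O)=[CH2:5]>>CC(C)[C@@H:3]1[S:6][O:4][CH2:5][C@@:2]1(C)C=O`

As drawn, from left to right, either reaction is a 1,3-dipolar cycloaddition of a sulfine (a thiocarbonyl oxide) to an alkene.

Same in both: the sulfine partner and the way it adds. The sulfine carries an isopropyl group and a hydrogen on C3, C3 is double-bonded to S6, and S6 holds O4, drawn with a positive charge on S6 and a negative one on O4. The alkene is built alike in both up to one substituent: C5 is a terminal methylene, double-bonded to C2, and C2 carries a methyl group. Two bonds form: C3-C2 and O4-C5. C3-S6 drops to a single bond, and so does C2-C5; no bond breaks outright. Now the one change, the group on C2. In the acetyl member the alkene is a ketone and C2 bears an acetyl group; in the formyl member it is an aldehyde and C2 bears a formyl group. That group sits directly on C2, an atom that gains a bond, with its carbonyl carbon bonded to C2. Each product is a saturated five-membered ring, running C2, C3, S6, O4, C5 and back to C2, with the formal charges gone. C3 keeps the isopropyl group, and C2 ends up with four carbon neighbours: C3, C5, the methyl carbon and the carbonyl carbon. The acetyl member's product keeps its ketone, the formyl member's its aldehyde.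

The zero of both barriers is the separated molecules; which barrier is the lower is said only for gaps over 1.0 kcal/mol; each structure is the one optimised at B3LYP-D3(BJ)/def2-SVP, whatever the level of its energy; the kind of energy and the medium stay the same throughout: electronic energy, in the gas phase.

At B3LYP/def2-SVP, the acetyl member has a barrier of 16.8 kcal/mol and the formyl member one of 15.6 kcal/mol, a gap of 1.2 kcal/mol with the formyl member as the lower.

The acetyl member comes to a barrier of 4.8 kcal/mol at B3LYP-D3(BJ)/def2-SVP, the formyl member to one of 4.7 kcal/mol; with 0.1 kcal/mol between the two, the barriers are too close to call.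

The acetyl member's barrier moves by -12.0 kcal/mol from B3LYP/def2-SVP to B3LYP-D3(BJ)/def2-SVP, the formyl member's by -10.9 kcal/mol: the gap (the formyl member's barrier less the acetyl member's) goes from -1.2 kcal/mol to -0.1 kcal/mol and so moves by 1.1 kcal/mol.

Across 436 counted pairs of 356 reactions in this class, barriers move by 10.2 kcal/mol in the median, gaps by 0.6 kcal/mol, each taken without its sign; in eight of ten pairs the gap moves by 1.1 kcal/mol at most; the order that is called at B3LYP/def2-SVP, in 280 pairs, stands at B3LYP-D3(BJ)/def2-SVP in 250, is turned round in none and is too close to call in 30; this pair is among those counted.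

For a further pair of this class, the gap at B3LYP-D3(BJ)/def2-SVP is usually found within 1.1 kcal/mol of the gap at B3LYP/def2-SVP; a barrier by itself moves by 10.2 kcal/mol in the median, at least twice as far as a gap (0.6 kcal/mol); the 1.1 kcal/mol comes from the spread of the gaps' moves and says nothing of the error of either level.

The gap of this pair moves by 1.1 kcal/mol, which lies within the 1.1 kcal/mol that covers eight cases of ten; the pair's order, called at B3LYP/def2-SVP, comes too close to call at B3LYP-D3(BJ)/def2-SVP.

How often such an estimate holds was counted on some computed cases of the class; for further cases it may hold less often.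

The def2-SVP basis is too small for the bonds of oxidised sulfur. On the same geometries the more reliable ωB97M-V/def2-TZVP gives barriers of 17.3 kcal/mol for the acetyl member and 17.3 kcal/mol for the formyl member.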